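Read as drawn, `Clc1ccc([C:3]#[N+:6][S-:1])cc1.c1cc([C:2]#[CH:4])co1>>Clc1ccc(-[c:3]2[n:6][s:1][cH:4][c:2]2-c2ccoc2)cc1` has a para-chlorophenyl ring on C3 and a furan ring, joined through one of its beta carbons, on C2.

As drawn, from left to right, this step is a 1,3-dipolar cycloaddition of a nitrile sulfide to an alkyne.

The left side holds two molecules. The nitrile sulfide `[S-:1][N+:6]#[C:3]c1ccc(Cl)cc1` has a chain of three reacting atoms, C3, N6 and S1, with a triple bond from C3 to N6, a formal positive charge on N6 and a formal negative charge on S1. Its chlorine stands para to C3 on the benzene ring. The alkyne `[CH:4]#[C:2]c1ccoc1` has its triple bond between C2 and C4: C4 is the terminal carbon and carries one hydrogen, while C2 carries the furan ring and bears no hydrogen.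

The right side holds one molecule, `Clc1ccc(-[c:3]2[n:6][s:1][cH:4][c:2]2-c2ccoc2)cc1`, an isothiazole drawn with no formal charges. Two bonds are new on this side. C3-C2 forms between the nitrile carbon and the substituted alkyne carbon, and S1-C4 forms between the sulfur and the terminal alkyne carbon. None breaks. The new five-membered ring runs through C3, N6, S1, C4 and C2, and C3-N6 and C2-C4, each triple on the left, are ring bonds on the right. The chlorophenyl ring and the furan ring stand on neighbouring ring atoms, C3 and C2, and C4, bonded to S1, is the one ring carbon with a hydrogen.

A reaction energy is the difference between the separate, relaxed molecules of the two sides; electronic energies in the gas phase are used throughout; both levels are run on one set of geometries, from B3LYP-D3(BJ)/def2-SVP.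

At B3LYP/def2-SVP this step's reaction energy is -67.8 kcal/mol; at B3LYP-D3(BJ)/def2-SVP it is -77.9 kcal/mol: the reaction energy shifts by -10.1 kcal/mol.

Over 396 counted steps of this class, the median shift is -8.8 kcal/mol and eight of ten fall between -10.6 kcal/mol and -7.0 kcal/mol; among those counted, this step lies inside that span.

On a further step of the class, its reaction energy at B3LYP/def2-SVP less 8.8 kcal/mol stands for the one at B3LYP-D3(BJ)/def2-SVP, usually to within 1.8 kcal/mol (how far that span reaches from its median); the margin tells how well the one level can stand in for the other in this class, not how accurate either is.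

Worked on this step, -67.8 kcal/mol less 8.8 kcal/mol makes -76.6 kcal/mol; the calculation at B3LYP-D3(BJ)/def2-SVP has -77.9 kcal/mol; the difference, 1.3 kcal/mol, is inside the margin.

How often such an estimate holds was counted on some computed cases of the class; for further cases it may hold less often.

On the same geometries the more reliable ωB97M-V/def2-TZVP gives this step a reaction energy of -86.0 kcal/mol.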